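Around the reacting atoms the drawing shows an azido group on a ring carbon, a ring sulfur beside that carbon and a ring nitrogen on its other side: `Cc1c[n:3][c:2]([N:8]=[N+:6]=[N-:4])s1>>Cc1c[n:3]2[c:2](s1)[n:8][n:6][n:4]2`. As drawn, from left to right, this step is an azide-tetrazole ring closure.

The reactant, `Cc1c[n:3][c:2]([N:8]=[N+:6]=[N-:4])s1`, holds one five-membered ring, a thiazole, and that ring bears two substituents: the azido group and a methyl group. C2 lies between the ring sulfur and N3, and it bears the azido group through N8. The chain runs from N8 through N6 to the terminal atom N4, which bears no further group. As drawn, N6 carries a formal positive charge and N4 a formal negative charge, so the reactant is neutral overall. N3 bears no substituent: it is bonded to C2 and to a ring carbon that carries one hydrogen. That ring carbon is joined to the carbon with the methyl group, and this carbon is bonded in turn to the ring sulfur. The methyl group thus stands on a ring atom that is bonded to none of the labelled atoms.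

Nothing enters or leaves, and both sides of the drawing have the same atoms. Between the two structures, one bond forms: N3-N4 closes the azide chain back onto the ring nitrogen. No bond breaks as drawn, and every pair of atoms bonded in the reactant is still bonded in the product. The product, `Cc1c[n:3]2[n:4][n:6][n:8][c:2]2s1`, has two five-membered rings that share one bond. The new ring runs through C2, N8, N6, N4 and N3, and C2 is its one carbon atom. The thiazole ring stays in place, with its sulfur, its methyl group and its hydrogen-bearing carbon. In the product N3 is bonded to C2, to N4 and to the ring carbon, and C2 is bonded to N3, to N8 and to the ring sulfur. The formal charges of the azido group are absent from the product as drawn, where no atom carries one.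

How far a bond has come means the share that it has made of its change in Wiberg bond order between the path's two ends; energies are electronic, at B3LYP-D3(BJ)/def2-SVP, in the gas phase, counted from the minimum at the reactant end of the path. 23.7 kcal/mol is the barrier, +5.3 kcal/mol the reaction energy. The saddle point has N3-N4 at 1.95 Å (bond order 0.48). At the saddle point the forming bond has come 39% of its way; its class, 382 steps computed alike, has a median of 36%, with eight of ten from 23% to 39%: this step lies at the upper edge of that span, within a point of its end. Halved at the median of their reaction energies, +0.9 kcal/mol, these steps show a median of 25% at the saddle points of the half with the lower reaction energies and of 38% in the other half: in this class the bonds have come less far at the saddle points of the steps with the lower reaction energies; this step is of the half with the higher reaction energies. Beside two other classes computed alike, from the most downhill on, each with its median reaction energy and the median of how far the bonds have come at its saddle points: a 1,3-dipolar cycloaddition of a nitrile ylide to an alkyne, 46 steps: -91.5 kcal/mol, 16%; a four-electron ring opening of a 2H-oxete, 209 steps: -27.6 kcal/mol, 48%; this step's class, 382 steps: +0.9 kcal/mol, 36%. In this step's class the bonds have come within 13 points of the class's median in eight of ten or more of the steps: so much to allow for on a next step of the class; less far the lower that next step's reaction energy. This step's reaction energy is better taken from ωB97M-V/def2-TZVP, which on the same geometries gives -1.8 kcal/mol. At ωB97M-V/def2-TZVP the median reaction energy for this step's class would be about -5 kcal/mol in place of +0.9 kcal/mol, so over half of the steps counted for it are downhill, not uphill.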